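Let us put both reactions on the board, side by side. On the left stands the ketene `O=C=CF`, on the right the ketene `O=C=CBr`, and each meets the aldehyde `N#Cc1cccc(C=O)c1`. Here is the fluoro member with its reacting atoms labelled: `O=[C:9]=[CH:8]F.N#Cc1cccc([CH:7]=[O:6])c1>>N#Cc1cccc([C@@H:7]2[C@@H:8](F)[C:9](=O)[O:6]2)c1`. C8 carries one hydrogen and the halogen, fluorine in the fluoro member and bromine in the bromo member. Its neighbour C9 is the carbonyl carbon of the ketene. On the aldehyde side, C7 carries the ring with the cyano group, and O6 is the aldehyde oxygen.

Two bonds form, C8-C7 and C9-O6. C8-C9 drops to a single bond, and so does C7-O6. The drawn product, `N#Cc1cccc([C@H:7]2[O:6][C:9](=O)[C@@H:8]2F)c1`, holds a four-membered ring. We have changed one group, and it stands directly on C8, an atom that gains a bond. The cyano group stays where it is, at the far end of the aldehyde partner.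

What, then, does the halogen do? How high is the barrier in each member? Does the exchange touch only the new bond at C8, or does it reach C9-O6 as well? And where does each step end?

Let us take the energies. Unless something else is named, an energy here is an electronic energy at ωB97M-V/def2-TZVP on geometries from B3LYP-D3(BJ)/def2-SVP in the gas phase, and a barrier is counted from the separated molecules. For the halogen exchange, going from the fluoro member to the bromo member raises the barrier in electronic energy above the separated molecules at ωB97M-V/def2-TZVP//B3LYP-D3(BJ)/def2-SVP in the gas phase by 6.9 kcal/mol, from 11.7 kcal/mol to 18.6 kcal/mol.

Now we look at each transition state. By bond order is meant the Wiberg bond order in the IAO basis, by charge the IAO charge, at B3LYP-D3(BJ)/def2-SVP. How far has each step come at its saddle point? The calculation says that the transition state is early in both members, and the mean share of their change in bond order that the two forming bonds have made at the transition state of the fluoro member, 30%, is smaller than that at the transition state of the bromo member, 38%.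

We start from the atom that carries the halogen, and from the new bond at that atom. How does C8-C7 stand against C9-O6? For this pair of bonds the calculation has one clear finding: at the transition state of the bromo member, C9-O6 is further along than C8-C7.

What charge sits on C8 itself? Here the charge on C8 at the transition state of the bromo member, -0.40 e, is more negative than that at the transition state of the fluoro member, -0.04 e. Next door, at the carbon that receives O6, the charge on C9 at the transition state of the bromo member, 0.44 e, is more positive than that at the transition state of the fluoro member, 0.40 e. At O6, we find a charge of -0.34 e on O6 at the transition state of the fluoro member and a charge of -0.32 e on O6 at the transition state of the bromo member.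

What about the aldehyde carbon, and how evenly do the two new bonds grow? In the calculation, the two members are about the same in the charge on C7 and the synchronicity, all at the transition state.

Where does each step end, once the ring has closed? The reaction energy in electronic energy between the separate, relaxed molecules of the two sides at ωB97M-V/def2-TZVP//B3LYP-D3(BJ)/def2-SVP in the gas phase for the fluoro member, -41.6 kcal/mol, is lower than that for the bromo member, -33.3 kcal/mol.

And with the method that supplied the geometries? The barrier in electronic energy above the separated molecules at B3LYP-D3(BJ)/def2-SVP in the gas phase for the bromo member, 11.9 kcal/mol, is higher than that for the fluoro member, 6.3 kcal/mol.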